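Which bonds have to be made and broken in `CC(C)O[CH:9]=[CH2:3].C[C:2](=[O:10])[O:7][OH:4]>>CC(C)O[C@H:9]1[CH2:3][O:4]1.C[C:2]([OH:10])=[O:7]`? C3-O4 forms and C9-O4 forms, and H4-O10 forms as well. O4-O7 breaks and O4-H4 breaks. C3-C9 drops to a single bond, C2-O10 drops to a single bond, and O7-C2 rises to a double bond.

Where does O4 come from, and where does it end? It starts in the peroxy acid, bonded to O7 and to H4. It ends bonded to C3 and to C9, the two carbons of the former double bond. The product is an epoxide, with a three-membered ring of two carbons and one oxygen.

What happens at the enol ether's two carbons? In the product the isopropoxy group still stands on C9, and C3 is still a methylene carbon.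

What becomes of the rest of the peroxy acid? At the start, C2 holds O10 as its carbonyl oxygen and O7 as its single-bonded oxygen. In the acetic acid on the product side the roles are exchanged: O7 is the carbonyl oxygen and O10 carries the former H4. The chain O10, C2, O7, O4, H4 counts five atoms, and H4 passes from O4 to O10. The methyl group on C2 stays as drawn.

How many steps does all this take? As drawn, every one of these changes belongs to the same step, with one saddle point between the two sides. How high does that saddle point stand?

Energies are electronic, at B3LYP-D3(BJ)/def2-SVP; the barrier is counted from the complex of the two partners; each number in a solvent rests on single points at the gas-phase geometries and is set against the gas phase; 0.5 kcal/mol or less counts as about the same. The transfer of O4 to C3 and C9 meets, in the calculation, a barrier of 17.9 kcal/mol in the gas phase.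

The conductor-like model lowers the barrier by 4.7 kcal/mol in acetonitrile and lowers it by 2.5 kcal/mol in toluene. SMD lowers the barrier by 3.7 kcal/mol in acetonitrile and lowers it by 2.1 kcal/mol in toluene. For acetonitrile SMD leaves the barrier 1.0 kcal/mol above the conductor-like model's, the larger of the two gaps between the models.

By charge is meant the IAO charge. The named atoms as drawn are C2, C3, C9, O4, O7, O10 and H4, and at them C3-O4 forms, C9-O4 forms, H4-O10 forms, O4-H4 breaks, O4-O7 breaks, O7-C2 rises to a double bond, C3-C9 drops to a single bond and C2-O10 drops to a single bond. Signs aside, the named atoms bear 0.25 e more charge at the transition state than at the reactant end of the path. Take 100 steps computed alike whose named atoms bear over 0.10 e more charge, signs aside, at the transition state: acetonitrile in the conductor-like model lowers the barrier in 64 of them, leaves it about the same in 21 and raises it in 15; this step is among the 64 with the lower barrier; in SMD acetonitrile lowers this step's barrier.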